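Study notes: one saddle point, several barriers. Six reacting atoms make the ring in `CO[C:5]([CH:2]=[CH2:8])=[CH2:1].COC(=O)C[CH:3]=[O:9]>>COC(=O)C[C@@H:3]1[CH2:8][CH:2]=[C:5](OC)[CH2:1][O:9]1`: C1, C5, C2 and C8 come from `[CH2:8]=[CH:2][C:5](=[CH2:1])OC`, C3 and O9 from `COC(=O)C[CH:3]=[O:9]`. Going round that ring on the drawing, C8-C3 forms and C1-O9 forms, and these are the two new bonds. C8-C2 drops to a single bond, C5-C1 drops to a single bond, C3-O9 drops to a single bond, and C2-C5 rises to a double bond. The drawn product carries a six-membered ring with O9 in it, the methoxy group on C5 and the ester side chain on C3. The transition state is endo. As drawn, from left to right, this step is a hetero-Diels-Alder reaction of a diene with a heterodienophile.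

What is open? How high does this saddle point stand above its start? Which kind of energy is that number in, and which zero is it counted from? How far does the figure move when either choice changes?

Unless something else is named, barriers are counted from the separated molecules and given in electronic energy, in the gas phase, at ωB97M-V/def2-TZVP//B3LYP-D3(BJ)/def2-SVP. The saddle point carries a 28.3 kcal/mol barrier above the separated molecules, in electronic energy at ωB97M-V/def2-TZVP//B3LYP-D3(BJ)/def2-SVP in the gas phase.

Now through the kinds of energy, one at a time. Zero-point energy comes next, and the calculation has a 30.3 kcal/mol barrier above the separated molecules, in electronic energy with zero-point energy at ωB97M-V/def2-TZVP//B3LYP-D3(BJ)/def2-SVP in the gas phase. Enthalpy is the next rung, with a 29.4 kcal/mol barrier above the separated molecules, in enthalpy at ωB97M-V/def2-TZVP//B3LYP-D3(BJ)/def2-SVP in the gas phase. The harmonic free energy brings a 43.6 kcal/mol barrier above the separated molecules, in free energy (harmonic, 1 atm) at ωB97M-V/def2-TZVP//B3LYP-D3(BJ)/def2-SVP in the gas phase. Changing the treatment of the low modes gives a 44.5 kcal/mol barrier above the separated molecules, in free energy (low modes after Grimme, 1 atm) at ωB97M-V/def2-TZVP//B3LYP-D3(BJ)/def2-SVP in the gas phase. A standard state is the reference concentration or pressure at which every species is taken to stand when its free energy is quoted, and for dissolved species that reference is a concentration. With the reference switched to a concentration, the harmonic treatment stands at a 41.7 kcal/mol barrier above the separated molecules, in free energy (harmonic, 1 M) at ωB97M-V/def2-TZVP//B3LYP-D3(BJ)/def2-SVP in the gas phase. The low-mode treatment then carries a 42.6 kcal/mol barrier above the separated molecules, in free energy (low modes after Grimme, 1 M) at ωB97M-V/def2-TZVP//B3LYP-D3(BJ)/def2-SVP in the gas phase.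

Next, the starting point of the count. The two partners also form a complex, and that minimum at the reactant end of the path is a zero of its own. That zero brings a 33.1 kcal/mol barrier above the complex of the two partners, in electronic energy at ωB97M-V/def2-TZVP//B3LYP-D3(BJ)/def2-SVP in the gas phase. The free-energy counterpart from the same zero is a 36.0 kcal/mol barrier above the complex of the two partners, in free energy (low modes after Grimme, 1 atm) at ωB97M-V/def2-TZVP//B3LYP-D3(BJ)/def2-SVP in the gas phase.

And how far apart do the two zeros lie? Counted from the complex of the two partners the barrier in electronic energy at B3LYP-D3(BJ)/def2-SVP in the gas phase is 7.4 kcal/mol higher than counted from the separated molecules. Keep basis-set superposition in mind: with a double-zeta basis, partners that sit close use each other's basis functions, so the complex and the saddle point both come out a few kcal/mol too low relative to the separated molecules.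

Last, where the step leads. The step closes with a reaction energy that comes to -17.8 kcal/mol between the minima at the two ends of the path, in electronic energy at ωB97M-V/def2-TZVP//B3LYP-D3(BJ)/def2-SVP in the gas phase. The calculation also returns a reaction energy that comes to -15.1 kcal/mol between the minima at the two ends of the path, in electronic energy at B3LYP-D3(BJ)/def2-SVP in the gas phase.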